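The step `C[S@:5](=O)c1ccco1.C1CC1[C:3](=[O:4])[O:6][OH:8]>>C[S:5](=O)(c1ccco1)=[O:8].C1CC1[C:3]([OH:4])=[O:6]` has bonds to make and bonds to break: S5-O8 forms, H8-O4 forms, O8-H8 breaks, O8-O6 breaks. The sulfur S5 carries a methyl group, a furan ring and one oxygen, and O8 arrives as its second oxygen. On the peracid side, C3-O4 drops to a single bond and O6-C3 rises to a double bond, while the cyclopropyl group on C3 stays as drawn.

The step drawn here, read from left to right, is an oxidation of a sulfoxide to a sulfone by a peracid. The barrier is computed for the neutral sulfoxide and the neutral peracid in the gas phase, so it gives no rate, and this step alone does not show how a sulfoxide compares with its sulfide.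

How high does the saddle point stand between these two ends, and how far does that number depend on the way it is counted? The setting, unless another is named: electronic energy, ωB97M-V/def2-TZVP//B3LYP-D3(BJ)/def2-SVP, the gas phase, with a barrier measured from the separated molecules. The calculation gives a 19.8 kcal/mol barrier at ωB97M-V/def2-TZVP//B3LYP-D3(BJ)/def2-SVP in the gas phase, in electronic energy, above the separated molecules.

What becomes of that number when the kind of energy changes? With zero-point energy included, the step has a 19.8 kcal/mol barrier at ωB97M-V/def2-TZVP//B3LYP-D3(BJ)/def2-SVP in the gas phase, in electronic energy with zero-point energy, above the separated molecules. The enthalpy of activation is the difference in enthalpy between the saddle point and the separated reactants. In that quantity the step has a 19.8 kcal/mol barrier at ωB97M-V/def2-TZVP//B3LYP-D3(BJ)/def2-SVP in the gas phase, in enthalpy, above the separated molecules.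

Free energy comes next, and here the treatment of the low modes and the standard state both enter. The harmonic treatment yields a 30.8 kcal/mol barrier at ωB97M-V/def2-TZVP//B3LYP-D3(BJ)/def2-SVP in the gas phase, in free energy (harmonic, 1 atm), above the separated molecules. Moving the standard state yields a 28.9 kcal/mol barrier at ωB97M-V/def2-TZVP//B3LYP-D3(BJ)/def2-SVP in the gas phase, in free energy (harmonic, 1 M), above the separated molecules. The other treatment of the low modes yields a 32.7 kcal/mol barrier at ωB97M-V/def2-TZVP//B3LYP-D3(BJ)/def2-SVP in the gas phase, in free energy (low modes after Grimme, 1 atm), above the separated molecules. That treatment at the other standard state yields a 30.8 kcal/mol barrier at ωB97M-V/def2-TZVP//B3LYP-D3(BJ)/def2-SVP in the gas phase, in free energy (low modes after Grimme, 1 M), above the separated molecules.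

What does the choice of functional and basis set do, with the structures held as they are? Level after level on the same structures (the saddle point and the minima on both sides, from B3LYP-D3(BJ)/def2-SVP), the barrier in electronic energy above the separated molecules in the gas phase reads 7.4 kcal/mol at B3LYP-D3(BJ)/def2-SVP, 8.7 kcal/mol at B3LYP-D3(BJ)/def2-TZVP, 22.8 kcal/mol at M06-2X/6-311+G(d,p), 19.4 kcal/mol at ωB97X-D/def2-TZVP and 19.8 kcal/mol at ωB97M-V/def2-TZVP. Taking the shifts one at a time, with B3LYP-D3(BJ)/def2-SVP as the reference, B3LYP-D3(BJ)/def2-TZVP//B3LYP-D3(BJ)/def2-SVP gives a barrier, counted from the separated molecules, that is 1.3 kcal/mol higher, in electronic energy in the gas phase. Next in the row, with B3LYP-D3(BJ)/def2-SVP as the reference, M06-2X/6-311+G(d,p)//B3LYP-D3(BJ)/def2-SVP gives a barrier, counted from the separated molecules, that is 15.4 kcal/mol higher, in electronic energy in the gas phase. Last in the row, with B3LYP-D3(BJ)/def2-SVP as the reference, ωB97X-D/def2-TZVP//B3LYP-D3(BJ)/def2-SVP gives a barrier, counted from the separated molecules, that is 12.0 kcal/mol higher, in electronic energy in the gas phase.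

And what does a continuum around the molecules do? Two solvents, each in two continuum models, give four shifts. Beginning with the first solvent, the barrier, counted from the separated molecules, moves by 0.4 kcal/mol on the way from the gas phase into a conductor-like polarizable continuum model of acetonitrile, at B3LYP-D3(BJ)/def2-SVP, in electronic energy: the two values count as about the same. In the second model of that solvent, the barrier, counted from the separated molecules, rises by 1.3 kcal/mol on the way from the gas phase into the SMD (solvation model based on density) continuum model of acetonitrile, at B3LYP-D3(BJ)/def2-SVP, in electronic energy. Turning to the other solvent, the barrier, counted from the separated molecules, moves by 0.2 kcal/mol on the way from the gas phase into a conductor-like polarizable continuum model of toluene, at B3LYP-D3(BJ)/def2-SVP, in electronic energy: the two values count as about the same. In its second model, the barrier, counted from the separated molecules, rises by 1.1 kcal/mol on the way from the gas phase into the SMD (solvation model based on density) continuum model of toluene, at B3LYP-D3(BJ)/def2-SVP, in electronic energy.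

Where does the step lead? The path shows a reaction energy of -60.2 kcal/mol at B3LYP-D3(BJ)/def2-SVP in the gas phase, in electronic energy, between the minima at the two ends of the path. The path also shows a reaction energy of -74.8 kcal/mol at ωB97M-V/def2-TZVP//B3LYP-D3(BJ)/def2-SVP in the gas phase, in electronic energy, between the minima at the two ends of the path.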